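`[H]/[N:5]=[C:2](O)/[N:9]=[C:3](/N)[CH:8]=C`

Look at the ring of atoms in which the bonds change: at the saddle point the reacting atoms form a ring of five, and you can trace it as N5, C2, N9, C3 and C8. The reactant is `[H]/[N:5]=[C:2](O)/[N:9]=[C:3](/N)[CH:8]=C`. Walk along its chain with me. N5 is an imine nitrogen that carries one hydrogen, and it is drawn with a double bond to C2. C2 bears the hydroxyl group and is joined to N9. N9 is drawn with a double bond to C3, and C3 holds the amino group and the vinyl group, attached through C8.

What has to happen to reach the product `C=[CH:8][NH:5]/[C:2](O)=[N:9]\[C-:3]=[NH2+]`? The vinyl group moves across. C8-N5 forms, and C3-C8 breaks. The double bonds move along as well: C2-N5 drops to a single bond, C2-N9 rises to a double bond, C3-N9 drops to a single bond, and the bond from C3 to the amino nitrogen rises to a double bond. What is left at C3? In the drawn product C3 carries a formal negative charge and has two neighbours, N9 and the former amino nitrogen, which is now drawn with a formal positive charge.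

Now you need an energy, and an energy always belongs to a level. Here is the convention for what comes next: the level is B3LYP-D3(BJ)/def2-SVP in the gas phase and the energies are given in electronic energy, unless something else is named; a barrier is counted from the minimum at the reactant end of the path. Every other level you will meet is a single point on the structures optimised there.

Two questions are open. How does the barrier move when the dispersion term is left out? How does it move when both the functional and the basis set are exchanged?

Take the shifts in that order. For the first change the calculation finds that, in electronic energy in the gas phase, the change from B3LYP-D3(BJ)/def2-SVP to B3LYP/def2-SVP//B3LYP-D3(BJ)/def2-SVP moves the barrier, counted from the minimum at the reactant end of the path, by 0.1 kcal/mol, which counts as about the same. For the second change the calculation finds that, in electronic energy in the gas phase, the change from B3LYP-D3(BJ)/def2-SVP to M06-2X/def2-TZVP//B3LYP-D3(BJ)/def2-SVP raises the barrier, counted from the minimum at the reactant end of the path, by 1.3 kcal/mol.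

And how high is the barrier itself at each of the three levels? The calculation gives the answer in one line: with the saddle point and the minima on both sides kept as optimised at B3LYP-D3(BJ)/def2-SVP, the barrier in electronic energy above the minimum at the reactant end of the path in the gas phase comes to 50.1 kcal/mol at B3LYP-D3(BJ)/def2-SVP, 50.0 kcal/mol at B3LYP/def2-SVP and 51.4 kcal/mol at M06-2X/def2-TZVP.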